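Which bonds have to be made and broken in `CC(=O)/[CH:6]=[N+:1](/C)[CH2-:4].N#C/[CH:2]=[CH:9]/C#N>>CC(=O)[C@@H:6]1[N:1](C)[CH2:4][C@@H:9](C#N)[C@@H:2]1C#N`? Two are made, C6-C2 and C4-C9, and C2-C9 drops to a single bond. As drawn, from left to right, this step is a 1,3-dipolar cycloaddition of an azomethine ylide to an alkene. Now take the ylide on the left and read it atom by atom. Nitrogen N1 bears the formal positive charge and a methyl group, and it is doubly bonded to C6 and singly bonded to C4. What sits at C6? One hydrogen and an acetyl group, whose carbonyl is untouched in this step. And at C4? Two hydrogens and the formal negative charge, which makes C4 a methylene end with nothing else on it. Turn to the alkene, where the reacting atoms are C2 and C9, joined by a double bond. Each of them carries one hydrogen and one cyano group, and as drawn the two cyano groups stand trans across that double bond. Both alkene carbons bear the same groups, so as drawn you can tell them apart by their labels alone. Does anything break outright? As drawn, no: every pair of atoms joined on the left stays joined on the right, and the double bond from C6 to N1 appears as a single bond on the right. What is new in the product? A ring of five atoms, with nitrogen as its one heteroatom and no formal charge left. You walk round it from N1 through C4, C9, C2 and C6, and back to N1, which is now a neutral amine nitrogen. On geometries from B3LYP-D3(BJ)/def2-SVP throughout: electronic energies in the gas phase, with barriers from the complex of the two partners. A complex of the two molecules lies 12.7 kcal/mol below them at B3LYP-D3(BJ)/def2-SVP, and the saddle point 9.6 kcal/mol below them: counted from the separated molecules the barrier would be negative, so the barriers here count from the complex. Keep basis-set superposition in mind: with a double-zeta basis, partners that sit close use each other's basis functions, so the complex and the saddle point both come out a few kcal/mol too low relative to the separated molecules. At B3LYP-D3(BJ)/def2-SVP this step's barrier is 3.1 kcal/mol, at ωB97M-V/def2-TZVP 3.9 kcal/mol: a move by +0.8 kcal/mol. That move has a median of +1.5 kcal/mol in its class (308 steps computed alike) and runs from +0.4 kcal/mol to +2.5 kcal/mol in eight of ten: this step lies inside that span. What to allow for on a next step of this class computed alike: 1.1 kcal/mol around the barrier at B3LYP-D3(BJ)/def2-SVP with the class's median added, as in eight of ten or more of these steps. On this step itself 3.1 kcal/mol with the median added gives 4.6 kcal/mol, 0.7 kcal/mol from the 3.9 kcal/mol at ωB97M-V/def2-TZVP: within that allowance; without the median added the miss is 0.8 kcal/mol; this step is one of the 308 steps counted.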